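`CC[N+:2](=[CH2:5])[O-:8].N#C/[CH:1]=[CH:7]/C#N>>CC[N:2]1[CH2:5][C@H:1](C#N)[C@@H:7](C#N)[O:8]1`

`c1ccc([N+:2](=[CH2:5])[O-:8])cc1.N#C/[CH:1]=[CH:7]/C#N>>N#C[C@H:1]1[CH2:5][N:2](c2ccccc2)[O:8][C@@H:7]1C#N`

Taken from left to right as drawn, the one reaction is a 1,3-dipolar cycloaddition of a nitrone to an alkene and so is the other.

One change between the two drawings: the group on N2, an ethyl group in the ethyl member and a phenyl group in the phenyl member. The rest of these notes applies to both. Left-hand side: two molecules. One is the nitrone, where N2 carries a formal positive charge, a double bond to the methylene carbon C5 and a single bond to O8, and O8 carries a formal negative charge. The other is the alkene, with a double bond between C1 and C7 and one cyano group on each of those carbons. Right-hand side: one molecule, built on a ring of five atoms, running N2, C5, C1, C7, O8 and back to N2. Two bonds form, C5-C1 and O8-C7. C5-N2 drops to a single bond, and C1-C7 drops to a single bond. The formal charges on N2 and O8 are gone. Now the group's position. On the left it is attached directly to N2, an atom whose bond to C5 changes, and N2 is one bond from C5 and one from O8, the two atoms that take up the new bonds at that end. On the right it is attached to N2 as the ring nitrogen, between C5 and O8, and two bonds from C1 and from C7.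

The four reaction energies are electronic energies, computed at B3LYP-D3(BJ)/def2-SVP; right-hand side less left-hand side, taken between the separate, relaxed molecules of the two sides: that is either member's reaction energy; two reaction energies within 1.0 kcal/mol of each other are too close to call; otherwise the more negative one is named as the lower; the structures of reactants and products were optimised once, in the gas phase, and both media use them.

The reaction energies in the gas phase are -25.7 kcal/mol (the ethyl member) and -29.5 kcal/mol (the phenyl member); the two differ by 3.8 kcal/mol, with the phenyl member the lower.

In a conductor-like polarizable continuum model of toluene the reaction energy of the ethyl member is -24.3 kcal/mol and that of the phenyl member -28.3 kcal/mol: the phenyl member is lower in reaction energy by 4.0 kcal/mol.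

On paper, the phenyl member's reaction forwards and the ethyl member's backwards add up to an exchange, whose energy is the phenyl member's reaction energy less the ethyl member's.

From the gas phase to the conductor-like model of toluene, +1.4 kcal/mol is the shift of the ethyl member's reaction energy and +1.2 kcal/mol that of the phenyl member's; that takes the difference from -3.8 kcal/mol to -4.0 kcal/mol: a change of 0.2 kcal/mol.

The count for this class covers 286 pairs built from 353 reactions: this change of medium shifts a reaction energy by 2.1 kcal/mol and the difference within a pair by 0.4 kcal/mol, median sizes; in eight pairs out of ten the difference changes by at most 0.7 kcal/mol; 195 pairs can be ranked in the gas phase, and in the conductor-like model of toluene the ranking is unchanged in 176, reversed in none and lost, as too close, in 19; that count includes this pair.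

If a further pair from the class is to be judged, carry the difference in the gas phase over unchanged; eight times out of ten the difference in the conductor-like model of toluene lies within 0.7 kcal/mol of that; the lower member stays the lower in 176 of 195 pairs that can be ranked; one reaction energy alone shifts by 2.1 kcal/mol in the median, at least double the 0.4 kcal/mol of a difference; what is measured is the change of medium, not the error of the continuum model.

This pair's own difference changes by 0.2 kcal/mol between the two settings, within the rule's 0.7 kcal/mol; the phenyl member stays the lower member, in the gas phase and in the conductor-like model of toluene.

How often such an estimate holds was counted on some computed cases of the class; for further cases it may hold less often.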